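`O=C[C:5]1=[C:3](c2ccccc2)[CH2:1][C:2](=[O:6])[CH2:4]1>>O=C[C:5]([C:3](c1ccccc1)=[CH2:1])=[CH2:4].[C-:2]#[O+:6]`

`CCC(=O)[C:5]1=[C:3](c2ccccc2)[CH2:1][C:2](=[O:6])[CH2:4]1>>CCC(=O)[C:5]([C:3](c1ccccc1)=[CH2:1])=[CH2:4].[C-:2]#[O+:6]`

Each of the two reactions drawn here, read from left to right, is a cheletropic loss of carbon monoxide from a cyclic ketone to a diene.

Same core in both: the formyl member and the propanoyl member each start from a five-membered carbon ring with one ketone and one ring double bond, and that double bond carries a phenyl group. Walking the ring by labels: C5 is double-bonded to C3, C3 carries the phenyl group and connects to the methylene carbon C1, C1 connects to the carbonyl carbon C2, which bears O6, C2 connects to the methylene carbon C4, and C4 connects back to C5.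

The bond changes are identical for the two members. C1-C2 breaks and C4-C2 breaks, so C2 leaves the ring with O6 as carbon monoxide. No new bond forms between atoms that were apart. C1-C3 rises to a double bond, C5-C4 rises to a double bond, C2-O6 rises to a triple bond, and C3-C5 drops to a single bond. Each reaction gives carbon monoxide and an open-chain diene.

The one group that changes sits on C5: a formyl group in the formyl member, a propanoyl group in the propanoyl member. Each is attached through its carbonyl carbon, which carries a hydrogen in the formyl group and an ethyl group in the propanoyl group. C5 holds neither breaking bond itself. It is an atom of the diene, bonded directly to C4, one end of a breaking bond.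

The geometries come from the gas phase for both media; all barriers here are electronic energies from one level, B3LYP-D3(BJ)/def2-SVP; two barriers that lie 1.0 kcal/mol or less apart count as too close to call; the zero of both barriers is the reactant at its lowest located minimum.

The formyl member comes to a barrier of 55.0 kcal/mol in the gas phase, the propanoyl member to one of 53.5 kcal/mol; the gap is 1.5 kcal/mol, and the lower barrier is the propanoyl member's.

In a conductor-like polarizable continuum model of toluene, the formyl member has a barrier of 56.6 kcal/mol and the propanoyl member one of 55.0 kcal/mol, a gap of 1.6 kcal/mol with the propanoyl member as the lower.

The formyl member's barrier moves by +1.6 kcal/mol from the gas phase to the conductor-like model of toluene, the propanoyl member's by +1.5 kcal/mol; the propanoyl member's barrier less the formyl member's makes a gap of -1.5 kcal/mol before the change and of -1.6 kcal/mol after, a move of 0.1 kcal/mol.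

For the 320 pairs counted in this class, which 264 reactions make up, the median size of a barrier's move is 1.1 kcal/mol, that of a gap's move 0.1 kcal/mol; 0.3 kcal/mol or less holds for eight of ten gaps; 131 of the pairs have a gap that is called in the gas phase: in the conductor-like model of toluene the order is kept in 122 of these, turned round in none and too close to call in 9; the count holds this pair too.

Should a further pair of this class come up, the gap in the conductor-like model of toluene is usually found within 0.3 kcal/mol of the gap in the gas phase; a barrier by itself moves by 1.1 kcal/mol in the median, at least twice as far as a gap (0.1 kcal/mol); what is counted is how the change of medium carries through a pair, not the error of the continuum model.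

Here the gap moves by 0.1 kcal/mol and so lies within the 0.3 kcal/mol that eight of ten keep; the propanoyl member has the lower barrier in the gas phase and in the conductor-like model of toluene alike: the order holds.

How often such an estimate holds was counted on some computed cases of the class; for further cases it may hold less often.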